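The reactant `[CH2:4]=[C:7]([NH2:5])[NH:8]C(C)C(C)O` carries two nitrogens on one carbon. C7 is bonded to the unsubstituted amino nitrogen N5, to the substituted nitrogen N8 and, by a double bond, to the terminal methylene carbon C4. N8 also holds a side chain with two methyl groups and a hydroxyl group, none of whose atoms take part.

What has to happen? In the product `CC(O)C(C)[NH:8][CH2:4][C-:7]=[NH2+:5]` the nitrogen N8 is attached to C4. The bond N8-C4 forms and the bond N8-C7 breaks. As drawn, C7 ends with a negative formal charge beside a positively charged N5. The three atoms N8, C7 and C4 make up the three-membered ring of the transition state.

What would one expect from the structures alone? The forecaster reasoned that the product carbon C7 would be supported by N5 alone, so the step should cost a great deal of energy. It reasoned that the reverse shift should be easy, so the forward barrier should be the energy cost of the reaction plus a small remainder. The forecaster pictured N8 sliding across the carbon-carbon bond in one motion, and it expected no intermediate and no second stage. The two bonds to N8 were expected to change together. The forecaster argued that the transition state should be late, since the product should lie high above the reactant.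

Two conventions come before the numbers. For the energies, what follows is electronic energy at B3LYP-D3(BJ)/def2-SVP in the gas phase wherever nothing else is named, with each barrier counted from the minimum at the reactant end of the path. For the bonds, bond orders are Wiberg bond orders in the IAO basis.

Where do the atoms of the ring stand at the top of the path? In the calculation, at 20% of the stretch of the path in which the bonds change the electronic energy at B3LYP-D3(BJ)/def2-SVP in the gas phase is 88.4 kcal/mol above the minimum at the reactant end of the path, with N8-C4 at 1.83 Å (bond order 0.60), N8-C7 at 1.44 Å (1.00).

How high is that top as a barrier? The path's own level yields a barrier of 88.4 kcal/mol in electronic energy above the minimum at the reactant end of the path at B3LYP-D3(BJ)/def2-SVP in the gas phase. A single-point energy on the same geometry comes out as a barrier of 90.4 kcal/mol in electronic energy above the minimum at the reactant end of the path at ωB97M-V/def2-TZVP//B3LYP-D3(BJ)/def2-SVP in the gas phase. On the height, the blind forecast of 68.0 kcal/mol for the barrier in electronic energy above the minimum at the reactant end of the path at B3LYP-D3(BJ)/def2-SVP in the gas phase lies 20.4 kcal/mol under the calculated value.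

Where on the path does the transition state lie? The blind forecast that the transition state would be late does not hold: judged by how far the bond changes have come, the transition state is early.

Do the two bonds to N8 change in one movement? Each bond has its own midpoint: N8-C4 reaches half of its change at 19% of the stretch of the path in which the bonds change, while N8-C7 reaches half of its change at 57% of that stretch. Turning to the sequence: the blind forecast that the two bonds would change together along the path does not hold: along the path N8-C7 lags behind N8-C4.

Does the path pause anywhere between its two ends? As to its shape, the forecast that the path would run in one stage holds: the path has a single stage.

What remains to look at is the product end, where the distance from N8 to C7 and the energy are the things to read. There, at 99% of the stretch of the path in which the bonds change the electronic energy at B3LYP-D3(BJ)/def2-SVP in the gas phase is 48.9 kcal/mol above the minimum at the reactant end of the path, with N8-C4 at 1.45 Å (bond order 0.99), N8-C7 at 2.24 Å (0.11). At this level, the barrier for the reverse shift, counted from the product end, is larger than the small remainder that the forecaster expected.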